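Two bonds have to be settled in `Fc1cccc([S@@:9]([CH2:1][CH:3]=[CH2:4])=[O:2])c1>>Fc1cccc([S:9][O:2][CH2:4][CH:3]=[CH2:1])c1`: C4-O2 has to be made and C1-S9 has to be broken. The step drawn here, read from left to right, is a [2,3]-sigmatropic rearrangement of an allylic sulfoxide or selenoxide (the Mislow-Evans type). The reactant `[CH2:4]=[CH:3][CH2:1][S@@:9](=[O:2])c1cccc(F)c1` is a sulfoxide with a defined configuration at sulfur. S9 carries three groups: the oxygen O2, doubly bonded as drawn; the methylene carbon C1 of an allyl group; and a benzene ring. That ring holds one fluorine, at the position meta to the ring carbon bound to S9. The allyl chain runs from C1, which bears two hydrogens, through C3, which bears one hydrogen, to C4, a methylene end joined to C3 by the double bond. O2 bears no group other than S9. The new bond C4-O2 therefore joins the oxygen to the carbon at the far end of the allyl chain from sulfur. At the saddle point the reacting atoms S9, O2, C4, C3 and C1 form a ring of five atoms. Three further bonds change their order: C3-C1 rises to a double bond, C4-C3 drops to a single bond, and S9-O2 drops to a single bond. In the product `[CH2:1]=[CH:3][CH2:4][O:2][S:9]c1cccc(F)c1`, O2 bears both S9 and C4, and the sulfur carries two groups, O2 and the fluorinated ring, with no configuration marked at it. C4 is now a saturated methylene carbon bound to oxygen, and C1 is the methylene end of the new double bond. Both barriers are electronic energies in the gas phase, counted from the reactant at its lowest located minimum, on geometries from B3LYP-D3(BJ)/def2-SVP. Between M06-2X/def2-TZVP and ωB97M-V/def2-TZVP this step's barrier moves by +0.9 kcal/mol: from 22.6 kcal/mol to 23.5 kcal/mol. The 114 steps of its class computed alike show +0.5 kcal/mol in the median for that change, eight of ten between -0.2 kcal/mol and +1.0 kcal/mol: this step lies inside that span. The class's median move, +0.5 kcal/mol, is small: what counts on a next step of this class computed alike is the allowance: the barrier at M06-2X/def2-TZVP with the median added came within 0.7 kcal/mol of the barrier at ωB97M-V/def2-TZVP in eight of ten or more of these steps. On this step itself 22.6 kcal/mol with the median added gives 23.1 kcal/mol, 0.4 kcal/mol from the 23.5 kcal/mol at ωB97M-V/def2-TZVP: within that allowance; taken as it is, the barrier at M06-2X/def2-TZVP misses that at ωB97M-V/def2-TZVP by 0.9 kcal/mol; this step is one of the 114 steps counted.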